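In `[BH3-:3][NH3+:6].C/[N:8]=[CH:5]/CC(F)F>>[BH2:3][NH2:6].C[NH:8][CH2:5]CC(F)F`, the bonds H6-N8 and H3-C5 have to be made, and H6-N6 and B3-H3 have to be broken. As drawn, from left to right, this step is a transfer of two hydrogens from an amine borane to an imine. The amine borane `[BH3-:3][NH3+:6]` has a B3-N6 bond, with a formal negative charge on B3 and a formal positive charge on N6; each of these atoms carries three hydrogens, H3 on B3 and H6 on N6. The imine `C/[N:8]=[CH:5]/CC(F)F` has a double bond between C5 and N8. N8 bears a methyl group; C5 bears one hydrogen and a methylene group, whose neighbouring carbon holds two fluorines and a hydrogen. C5-N8 drops to a single bond. The products are `[BH2:3][NH2:6]`, with both formal charges gone and two hydrogens on each of B3 and N6, and the amine `C[NH:8][CH2:5]CC(F)F`, in which C5 is a methylene carbon. Each barrier stands above the separated molecules; every structure stays as optimised in the gas phase; a solvent model changes the energy alone; all barriers rest on electronic energies from B3LYP-D3(BJ)/def2-SVP. In the gas phase this step's barrier is 3.4 kcal/mol; in a conductor-like polarizable continuum model of acetonitrile it is 14.3 kcal/mol; that makes a shift of +10.9 kcal/mol. Looking at all 117 counted steps of this class, the shift of the barrier has +9.4 kcal/mol as its median and +6.9 kcal/mol to +11.1 kcal/mol as the span of eight in ten; this step belongs to those counted and lies within that span. Should a further step of the class come up, the estimate of the barrier in the conductor-like model of acetonitrile is the value in the gas phase plus 9.4 kcal/mol, plus or minus 2.5 kcal/mol, the farthest that the span runs from its median; what the margin covers is the shift's spread among the counted steps, not a model's error. With this step's own numbers the rule reads 3.4 kcal/mol plus 9.4 kcal/mol, or 12.8 kcal/mol; computed in the conductor-like model of acetonitrile, the barrier is 14.3 kcal/mol; the two lie 1.5 kcal/mol apart, inside the margin; with nothing added the gap would be 10.9 kcal/mol. This step's gas-phase barrier is better taken from ωB97M-V/def2-TZVP, which on the same geometries gives 12.2 kcal/mol.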